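Start at the reactant end of the path, with the azide `[N-:7]=[N+:6]=[N:2][c:9]1ncc(C(=O)C(F)(F)F)c[n:4]1`. The reactant is a six-membered ring of four carbons and two nitrogens. One ring carbon stands between the two ring nitrogens and carries a chain of three nitrogens. The ring carbon opposite it carries a carbonyl group, and that carbonyl group carries the trifluoromethyl group.

Now the labels. C9 is the carbon between the ring nitrogens, N4 is one of those ring nitrogens, and the chain runs N2, N6, N7 outward from C9. As drawn, N6 has a formal plus charge and N7 a formal minus charge. C9-N2 is drawn as a single bond and N6-N7 as a double bond. N4 and N7 have no bond between them at this end.

The whole step as drawn: `O=C(c1cn[c:9]([N:2]=[N+:6]=[N-:7])[n:4]c1)C(F)(F)F>>O=C(c1cn[c:9]2[n:2][n:6][n:7][n:4]2c1)C(F)(F)F`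

As drawn, from left to right, this step is an azide-tetrazole ring closure.

On the right-hand side there is a second ring, of five atoms, four of them nitrogen and one carbon, sharing an edge with the six-membered ring. Its atoms in sequence are C9, N2, N6, N7 and N4. Closing it takes one new bond, so N4-N7 forms in this step, and nothing breaks. The carbonyl group and the trifluoromethyl group are drawn the same on both sides.

A note for everything on bonds below: the bond orders are of Wiberg's kind, in the IAO basis and the charges are IAO charges. C9-N2, N2-N6 and N6-N7 are the other bonds that change, and they change in order only.

So what is open? How high is the saddle point above the azide? Where along the stretch in which the bonds change does it lie? At which point does N4-N7 get through the middle of its change? Is there a stop on the way, or one stage from end to end? And what lies between the two ends of the step?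

One convention for all the energies from here on: energies are given in electronic energy at B3LYP-D3(BJ)/def2-SVP in the gas phase, unless something else is named, and a barrier is counted from the minimum at the reactant end of the path.

Now walk the path, keeping an eye on N4 and N7, the pair that has to end up bonded. The first stop is on the climb.

At 26% of the stretch of the path in which the bonds change the electronic energy at B3LYP-D3(BJ)/def2-SVP in the gas phase is 23.1 kcal/mol above the minimum at the reactant end of the path, with N4-N7 at 2.15 Å (bond order 0.25).

Next stop: the top. Where is it? The transition state comes at 50% of the stretch of the path in which the bonds change, and judged by how far the bond changes have come, the transition state is central.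

Look at N4 and N7 again up there. At 50% of the stretch of the path in which the bonds change the electronic energy at B3LYP-D3(BJ)/def2-SVP in the gas phase is 25.2 kcal/mol above the minimum at the reactant end of the path, with N4-N7 at 1.93 Å (bond order 0.48).

The height of that saddle point is the number to keep. The path has a barrier in electronic energy above the minimum at the reactant end of the path at B3LYP-D3(BJ)/def2-SVP in the gas phase that comes to 25.2 kcal/mol. Right beside it stands a barrier in electronic energy above the minimum at the reactant end of the path at ωB97M-V/def2-TZVP//B3LYP-D3(BJ)/def2-SVP in the gas phase that comes to 24.5 kcal/mol.

Now the new bond on its own. N4-N7 reaches half of its change at 59% of the stretch of the path in which the bonds change.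

Does anything interrupt the way over? The path has a single stage.

The next place to look is the far side of the top, with N4 and N7 once more in view.

At 98% of the stretch of the path in which the bonds change the electronic energy at B3LYP-D3(BJ)/def2-SVP in the gas phase is 12.4 kcal/mol above the minimum at the reactant end of the path, with N4-N7 at 1.43 Å (bond order 1.09). At 98% of that stretch the path is not yet at its end: the energy there lies 4.0 kcal/mol above the minimum at the product end of the path. The step has a reaction energy of 8.4 kcal/mol in electronic energy between the minima at the two ends of the path at B3LYP-D3(BJ)/def2-SVP in the gas phase.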